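`c1c2[n:2][c:6]([c:9]([NH:1]C3CCCC3)n2cc(c1)Br)-[c:7]1[cH:5]ccc([c:3]1[Cl:8])O`

We have a phenol ring and a fused bicycle, a five-membered ring sharing a nitrogen and a carbon with a six-membered ring, and a single bond joins C7 of the phenol to C6 of the five-membered ring. Here it is on the board: `c1c2[n:2][c:6]([c:9]([NH:1]C3CCCC3)n2cc(c1)Br)-[c:7]1[cH:5]ccc([c:3]1[Cl:8])O` A bromine sits on the six-membered ring of the bicycle, and a cyclopentyl ring hangs from N1. We turn C6-C7 and watch the two rings swing past each other. The motion is the passage of two joined aromatic rings through one plane. Next to the axis, C9 bears a nitrogen substituent, N2 is bare, C3 bears a chlorine and C5 bears a hydrogen. In the flat form C9 lines up with C5, and N2 with C3. We put the method on the board before anything else. Behind both energies and geometries stands OrbMol v2 (a neural network potential).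

The forecaster began with the contacts in the flat form: the chlorine on C3 pressed against the lone pair of N2, and the amino nitrogen on C9 pressed against H5. Neither looked like a severe clash, because the five-membered ring splayed its substituents outward and N2 carried no hydrogen. Still, the forecaster judged that the chlorine and the nitrogen lone pair repelled each other inside their contact distance, and that the amino contact with H5 was tight, though angle opening and a turn of the amino hydrogen could ease it. A weak attraction between H5 and the amino nitrogen might give a little back, and conjugation between the rings, helped by the electron-rich heteroaromatic ring, partly repaid the cost at planarity. The start, the forecaster reasoned, also enjoyed the hydrogen on N1 leaning toward the phenol face or the chlorine, and flattening gave that up. The forecast was therefore a twisted minimum and a passage dearer than in a simple biaryl with a single ortho group, yet far from locked.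

We start with the geometry along the path. The twist about C6-C7 is about 60° before the turn, 8° at the saddle and about 65° after the turn. The dihedral angle C9-C6-C7-C3 is 173° at the saddle point. We check the hinge next. Before the turn C6-C7 is 1.47 Å, at the transition state 1.48 Å, after the turn 1.48 Å. The angle C9-C6-C7 goes from 125° through 127° in the transition state to 126°. We mark the two edges of the passage. On the edge where C9 faces C5, the closest contact at the transition state is N1···H5 at 2.24 Å. Where N2 passes C3, the nearest approach is N2···Cl8 at 2.88 Å. The potential was fitted to ωB97M-V/def2-TZVPD. The bookkeeping comes next. Counting starts at the starting minimum, in gas-phase electronic energy. On the board we write a 5.1 kcal/mol barrier. The path started from one starting conformer. The end lies 2.9 kcal/mol above the start. We also write down 2.2 kcal/mol for the reverse step. Now we hold the forecast against these numbers. The forecast of 5.0 kcal/mol for the barrier was 0.1 kcal/mol too low. For the twist at the start the guess came to 56°, about 4° too narrow. The passage with C9 facing C3 was not computed.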